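`CO[C:1]1=[C:7](OC)[C@H:6](OC)[C:2]1=O`

Start with what hangs on the ring. C1 and C7 are the two carbons of the ring double bond, and each carries a methoxy group. C6, next to C7, is the one saturated ring carbon, and it holds a methoxy group and a hydrogen. C2 sits between C6 and C1 and is the ketone carbon, so the carbonyl has a methoxy-bearing carbon on either side. The ring as drawn has four members.

Written out with labels, the step runs `CO[C:1]1=[C:7](OC)[C@H:6](OC)[C:2]1=O>>CO[C:1](/[C:7](OC)=[CH:6]/OC)=[C:2]=O`. Nothing joins and nothing leaves: both sides hold the same atoms, and all three methoxy groups stay on the carbons that carried them. Reading across the arrow, one bond breaks, and that is C2-C6, the link between the ketone carbon and the carbon with the methoxy group and the hydrogen. C2-C1 rises to a double bond, so C2 becomes the middle carbon of a ketene. C7-C6 rises to a double bond, and C1-C7 drops to a single bond.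

As drawn, from left to right, this step is an electrocyclic ring opening of a cyclobutenone to a vinylketene.

From these structures one would expect a single twisting motion of the ring with one saddle point. The forecaster reasoned that one breaking bond and a reorganising pi system would leave no intermediate and no second event. It concluded that the path would run in one stage. The forecaster argued that the methoxy group on C6 should feed the pi system as the bond weakens. It thought that the methoxy group on C1 should support the new ketene (probably a mistake, since an alkoxy group there usually destabilises a ketene) and that the one on C7 should give further help. On that reasoning, these groups should bring the barrier below that of a bare ring. Opening the four-membered ring should pay back part of the cost of losing a strong bond. The forecaster judged that the step should be close to thermoneutral. It inferred that the transition state should be central on the path. It guessed one firm figure for the barrier from these same arguments.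

Now to the calculation. For everything that comes next, the level is B3LYP-D3(BJ)/def2-SVP in the gas phase and the energies are given in electronic energy, unless something else is named; a barrier is counted from the minimum at the reactant end of the path. By bond order is meant the Wiberg bond order in the IAO basis, by charge the IAO charge.

The bond to watch is C2-C6, the one that has to go. Take a point near the start of the stretch in which the bonds change, and read its energy beside that bond's length and bond order. 2% into the stretch of the path in which the bonds change, the electronic energy at B3LYP-D3(BJ)/def2-SVP in the gas phase stands at 8.2 kcal/mol above the minimum at the reactant end of the path; C2-C6 is 1.63 Å long (bond order 0.83).

Next, the top of the climb. Where on the path does the transition state lie? The transition state lies at 55% of the stretch of the path in which the bonds change. 55% into the stretch of the path in which the bonds change, the electronic energy at B3LYP-D3(BJ)/def2-SVP in the gas phase stands at 23.6 kcal/mol above the minimum at the reactant end of the path; C2-C6 is 2.24 Å long (bond order 0.32). A useful mark for the breaking bond is the midpoint of its whole change. C2-C6 reaches half of its change at 47% of the stretch of the path in which the bonds change.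

How high is that saddle point, in the figure a chemist reaches for? The calculation arrives at a barrier of 23.6 kcal/mol in electronic energy above the minimum at the reactant end of the path at B3LYP-D3(BJ)/def2-SVP in the gas phase. Alongside it stands a barrier of 29.4 kcal/mol in electronic energy above the minimum at the reactant end of the path at ωB97M-V/def2-TZVP//B3LYP-D3(BJ)/def2-SVP in the gas phase. As for the height, the blind forecast of 25.0 kcal/mol for the barrier in electronic energy above the minimum at the reactant end of the path at B3LYP-D3(BJ)/def2-SVP in the gas phase was 1.4 kcal/mol too high, which counts as a hit. The blind forecast that the transition state would be central does not hold: judged by how far the bond changes have come, the transition state is late. The forecast that the path would run in one stage holds: the path runs in one stage.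

Past the saddle point, the same breaking bond deserves one more look, at the far end of the stretch. 100% into the stretch of the path in which the bonds change, the electronic energy at B3LYP-D3(BJ)/def2-SVP in the gas phase stands at 18.8 kcal/mol above the minimum at the reactant end of the path; C2-C6 is 2.69 Å long (bond order 0.10). The point at 100% of that stretch is not the path's end: its energy stands 2.6 kcal/mol above the minimum at the product end of the path. The step carries a reaction energy in electronic energy between the minima at the two ends of the path at B3LYP-D3(BJ)/def2-SVP in the gas phase that comes to 16.2 kcal/mol. At this level and between these minima, the step is more uphill than the forecaster's guess of close to thermoneutral.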